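`Clc1ccc([C:3]#[N+:2][S-:4])cc1.C[C:7]#[C:9]C(F)F`

What can be read off the drawn structures, before any energy is asked for? Both alkynes carry a methyl group on C7, and the partner `[S-:4][N+:2]#[C:3]c1ccc(Cl)cc1` is the same in both reactions. Only the group on C9 differs: a difluoromethyl group in `C[C:7]#[C:9]C(F)F`, a bromine atom in `C[C:7]#[C:9]Br`. C3-C9 forms and S4-C7 forms, so the varied group sits directly on an atom that gains a bond. The chlorophenyl ring sits on C3. What does a change at that position do, and in which direction?

From the structures the forecaster reasoned that both groups would pull electron density out of the triple bond. It thought the difluoromethyl group would lower the empty orbital of the alkyne more effectively. It expected the lone pairs of bromine to donate back into the triple bond and offset part of that pull. It judged that the size of the difluoromethyl group beside the aryl ring on C3 would cancel part of the electronic advantage. The forecaster concluded that the difluoromethyl member would have the lower barrier, by a small margin.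

The level is ωB97M-V/def2-TZVP//B3LYP-D3(BJ)/def2-SVP in the gas phase and the energies are given in electronic energy, unless something else is named; a barrier is counted from the complex of the two partners. The blind forecast that the difluoromethyl member would have the lower barrier holds: the barrier in electronic energy above the complex of the two partners at ωB97M-V/def2-TZVP//B3LYP-D3(BJ)/def2-SVP in the gas phase for the bromo member, 19.0 kcal/mol, is higher than that for the difluoromethyl member, 17.3 kcal/mol. On the size of the difference, the blind forecast of 2.0 kcal/mol for the gap by which the difluoromethyl member would lie below the other, both barriers taken in electronic energy above the complex of the two partners at ωB97M-V/def2-TZVP//B3LYP-D3(BJ)/def2-SVP in the gas phase, came out 0.3 kcal/mol too large, which counts as a hit. What does the exchange at C9 do to the barrier? The barrier in electronic energy above the complex of the two partners at ωB97M-V/def2-TZVP//B3LYP-D3(BJ)/def2-SVP in the gas phase of the difluoromethyl member lies 1.7 kcal/mol below that of the bromo member.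

A barrier is one number. What has to be known next is the geometry at the saddle point, beginning at the atom that carries the group. The optimised structures have C3-C9 at 2.35 Å at the transition state of the difluoromethyl member, beside C3-C9 at 2.38 Å at the transition state of the bromo member. And the other forming bond, at the carbon with the methyl group? Here the calculation has S4-C7 at 2.69 Å at the transition state of the difluoromethyl member, beside S4-C7 at 2.72 Å at the transition state of the bromo member.

A sceptic also wants one scale for both bonds. By bond order is meant the Wiberg bond order in the IAO basis, at B3LYP-D3(BJ)/def2-SVP. On that scale, how far has each forming bond come? At the transition state of the difluoromethyl member, S4-C7 and C3-C9 are about equally far along, and at the transition state of the bromo member, S4-C7 and C3-C9 are about equally far along. The two members are about the same in the mean share of their change in bond order that the two forming bonds have made and the synchronicity, all at the transition state. Where on the path does the saddle point stand? The transition state is early in both members.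

Where does the step end? The reaction energy in electronic energy between the minima at the two ends of the path at ωB97M-V/def2-TZVP//B3LYP-D3(BJ)/def2-SVP in the gas phase for the bromo member, -83.1 kcal/mol, is lower than that for the difluoromethyl member, -80.9 kcal/mol.

One check remains, on the method. The difluoromethyl member has a barrier for the difluoromethyl member of 15.5 kcal/mol in electronic energy above the complex of the two partners at B3LYP-D3(BJ)/def2-SVP in the gas phase. The bromo member has a barrier for the bromo member of 17.1 kcal/mol in electronic energy above the complex of the two partners at B3LYP-D3(BJ)/def2-SVP in the gas phase.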